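`[H]/[N:3]=[N:6]\[NH2:7]`

Three bonds are made or broken as drawn in this elimination: H7-H3 forms, N3-H3 breaks, and N7-H7 breaks. The reactant is the three-nitrogen chain `[H]/[N:3]=[N:6]\[NH2:7]`, in which H3 sits on the terminal nitrogen N3 and H7 is one of the two hydrogens on the amino nitrogen N7, with N6 standing between the two nitrogens. The products are dihydrogen, `[H][H]`, and the chain `[N-:3]=[N+:6]=[NH:7]`, which keeps one hydrogen on N7 and is drawn with a negative formal charge on N3 and a positive one on N6. The atoms that take part, H3, N3, N6, N7 and H7, close a ring of five atoms at the transition state.

The drawing settles which atoms are involved and leaves several matters open. Do the two nitrogen-hydrogen bonds give way side by side, or does one hydrogen depart and the other wait? How does the growth of the bond between the two hydrogens relate to those cleavages? Where on the path does the transition state lie, and how high is it? Each of these is a question for the calculation, and what is discussed below is limited to what it delivers.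

Two conventions are needed. For the bonding, bond orders are Wiberg bond orders in the IAO basis. For the energies, unless something else is named, an energy here is an electronic energy at B3LYP-D3(BJ)/def2-SVP in the gas phase, and a barrier is counted from the minimum at the reactant end of the path.

On the sequence of the two cleavages, the calculation finds that along the path N3-H3 and N7-H7 change together. For the new bond set against one of the cleavages, along the path N3-H3 and H7-H3 change together. As to the overall form of the profile, the path runs in one stage.

The location of the saddle point is the next matter, and the transition state lies at 39% of the stretch of the path in which the bonds change. The climb to it comes out as a barrier of 48.7 kcal/mol in electronic energy above the minimum at the reactant end of the path at B3LYP-D3(BJ)/def2-SVP in the gas phase. A second treatment on the same geometries gives a barrier of 55.7 kcal/mol in electronic energy above the minimum at the reactant end of the path at ωB97M-V/def2-TZVP//B3LYP-D3(BJ)/def2-SVP in the gas phase.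

Two positions beyond the saddle point show what the five-membered ring looks like as it comes apart. At the nearer of them the quantities to inspect are the separation of the two hydrogens and their distances from N3 and N7: 48% into the stretch of the path in which the bonds change, the electronic energy at B3LYP-D3(BJ)/def2-SVP in the gas phase stands at 47.4 kcal/mol above the minimum at the reactant end of the path; H7-H3 is 0.90 Å long (bond order 0.66), N3-H3 is 1.64 Å long (0.27), N7-H7 is 1.57 Å long (0.27).

What remains to be looked at is the product end of the stretch, where the question is how the hydrogen pair stands relative to the nitrogen chain and what energy the system has there. Close to that end, 95% into that stretch the energy stands at 29.8 kcal/mol; H7-H3 is 0.78 Å long (bond order 0.93), N3-H3 is 2.08 Å long (0.05), N7-H7 is 1.99 Å long (0.06).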